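The bonds to be made and broken run between the moving hydrogens and the named atoms of `[H]/[N:3]=[CH:4]\N.C[CH:2](N)[OH:1]>>C[C:2](N)=[O:1].N[CH2:4][NH2:3]`. Sorted by what happens to the bonds, this step stands with steps that start from two molecules, from a public data set, recomputed alike, in which likewise a carbon-hydrogen bond forms, a hydrogen-nitrogen bond forms, a carbon-hydrogen bond breaks, a hydrogen-oxygen bond breaks, a carbon-oxygen single bond becomes a double bond and a carbon-nitrogen double bond becomes a single bond. Of a structure only the changing bonds, and which of them have an atom in common, decide on membership; 8 non-hydrogen atoms is the largest member's size.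

Two neutral molecules meet. One is formamidine: C4 carries one hydrogen and an amino group and is double-bonded to N3, and N3 carries a hydrogen of its own. The other is an amino alcohol: C2 carries a methyl group, an amino group, the hydrogen H2 and the oxygen O1, and O1 carries the hydrogen H1. Both hydrogens that change partners start on the amino alcohol, and they end on the two atoms of the double bond in formamidine. H2-C2 breaks and C4-H2 forms, a hydrogen passing from carbon to carbon. H1-O1 breaks and N3-H1 forms, a hydrogen passing from oxygen to nitrogen. C2-O1 rises to a double bond and C4-N3 drops to a single bond. At the saddle point the reacting atoms C2, H2, C4, N3, H1 and O1 form a ring of six atoms. Out come acetamide, where C2 now bears a double bond to O1 and O1 bears no hydrogen, and methanediamine, where C4 now bears two hydrogens and N3 has become an amino group.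

The geometries come from B3LYP-D3(BJ)/def2-SVP; the barriers, electronic energies in the gas phase, count from the separated molecules. This step's barrier reads 29.4 kcal/mol at M06-2X/def2-TZVP and 28.8 kcal/mol at ωB97M-V/def2-TZVP, a move by -0.6 kcal/mol. For that change the class's median is 0.0 kcal/mol over 31 steps computed alike; eight of ten lie between -1.0 kcal/mol and +0.5 kcal/mol; this step lies inside that span. A small median move, 0.0 kcal/mol: the allowance is what to mind; the barrier at ωB97M-V/def2-TZVP of a next step computed alike is estimated by its barrier at M06-2X/def2-TZVP with the class's median added, give or take 1.0 kcal/mol: in the class itself that held for eight of ten or more of the steps. Taken as it is, this step's barrier at M06-2X/def2-TZVP misses the one at ωB97M-V/def2-TZVP by 0.6 kcal/mol; adding the median gives 29.4 kcal/mol and leaves 0.6 kcal/mol: within the allowance. This step is one of the 31 steps counted.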